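`COC[CH2:7][OH:1].C1C[C:5](=[O:9])C1`

Look first at the atoms as drawn. You have a carbon, C7, that carries the hydroxyl group O1-H1 and the hydrogen H7, and the carbon next to C7 bears a methoxy group. Its partner has a carbonyl carbon, C5, double-bonded to O9 and sitting in a four-membered ring. Here is the step: `COC[CH2:7][OH:1].C1C[C:5](=[O:9])C1>>COC[CH:7]=[O:1].C1C[CH:5]([OH:9])C1`.

The step drawn here, read from left to right, is an uncatalysed transfer of two hydrogens from an alcohol to a carbonyl group.

Read the bonds off the drawing: H7-C5 and H1-O9 form, while H7-C7 and O1-H1 break. C7-O1 rises to a double bond and C5-O9 drops to a single bond.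

What would you expect from the structures alone? The forecaster reasoned that both hydrogens would move in one concerted event through a single cyclic arrangement. The forecaster thought that the carbonyl would get no help from a metal or an acid. It reasoned that the four-membered ring would ease the barrier somewhat as C5 turned tetrahedral. The forecaster concluded that the same ring would tip the overall reaction slightly downhill.

So how high is the barrier? Fix the convention before any number: here the level is ωB97M-V/def2-TZVP//B3LYP-D3(BJ)/def2-SVP in the gas phase, energies are told in electronic energy and a barrier is measured from the separated molecules, save where something else is named. The calculation gives a 31.8 kcal/mol barrier above the separated molecules, in electronic energy at ωB97M-V/def2-TZVP//B3LYP-D3(BJ)/def2-SVP in the gas phase. For that height, the blind forecast of 38.0 kcal/mol for the barrier in electronic energy above the separated molecules at ωB97M-V/def2-TZVP//B3LYP-D3(BJ)/def2-SVP in the gas phase turned out 6.2 kcal/mol too high.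

But which energy do you mean? Zero-point energy is the vibrational energy that a molecule keeps even at absolute zero. Put that term in and you read a 29.2 kcal/mol barrier above the separated molecules, in electronic energy with zero-point energy at ωB97M-V/def2-TZVP//B3LYP-D3(BJ)/def2-SVP in the gas phase. Next comes enthalpy, with a 28.4 kcal/mol barrier above the separated molecules, in enthalpy at ωB97M-V/def2-TZVP//B3LYP-D3(BJ)/def2-SVP in the gas phase. Free energy brings a 42.4 kcal/mol barrier above the separated molecules, in free energy (harmonic, 1 atm) at ωB97M-V/def2-TZVP//B3LYP-D3(BJ)/def2-SVP in the gas phase. What about the low modes? Treated after Grimme, they give a 42.4 kcal/mol barrier above the separated molecules, in free energy (low modes after Grimme, 1 atm) at ωB97M-V/def2-TZVP//B3LYP-D3(BJ)/def2-SVP in the gas phase. And the standard state? Here you find a 40.5 kcal/mol barrier above the separated molecules, in free energy (harmonic, 1 M) at ωB97M-V/def2-TZVP//B3LYP-D3(BJ)/def2-SVP in the gas phase. Both refinements in place, you have a 40.5 kcal/mol barrier above the separated molecules, in free energy (low modes after Grimme, 1 M) at ωB97M-V/def2-TZVP//B3LYP-D3(BJ)/def2-SVP in the gas phase.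

Now keep the structures and vary the method. Level after level on the same structures (the saddle point and the minima on both sides, from B3LYP-D3(BJ)/def2-SVP), the barrier in electronic energy above the separated molecules in the gas phase reads 23.0 kcal/mol at B3LYP-D3(BJ)/def2-SVP, 32.5 kcal/mol at B3LYP/6-31G(d), 29.6 kcal/mol at M06-2X/6-31G(d) and 31.8 kcal/mol at ωB97M-V/def2-TZVP. Take the first of the two comparisons: set against B3LYP-D3(BJ)/def2-SVP, B3LYP/6-31G(d)//B3LYP-D3(BJ)/def2-SVP raises the barrier, counted from the separated molecules, by 9.5 kcal/mol; both barriers are in electronic energy in the gas phase. The second runs the same way: set against B3LYP-D3(BJ)/def2-SVP, M06-2X/6-31G(d)//B3LYP-D3(BJ)/def2-SVP raises the barrier, counted from the separated molecules, by 6.6 kcal/mol; both barriers are in electronic energy in the gas phase.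

Where does the step lead? The path ends with a reaction energy that comes to 6.3 kcal/mol between the minima at the two ends of the path, in electronic energy at ωB97M-V/def2-TZVP//B3LYP-D3(BJ)/def2-SVP in the gas phase. You also get a reaction energy that comes to 5.5 kcal/mol between the minima at the two ends of the path, in electronic energy at B3LYP-D3(BJ)/def2-SVP in the gas phase. The step further carries a reaction energy that comes to 8.7 kcal/mol between the separate, relaxed molecules of the two sides, in electronic energy at ωB97M-V/def2-TZVP//B3LYP-D3(BJ)/def2-SVP in the gas phase. The blind forecast of -3.0 kcal/mol for the reaction energy in electronic energy between the separate, relaxed molecules of the two sides at ωB97M-V/def2-TZVP//B3LYP-D3(BJ)/def2-SVP in the gas phase turned out 11.7 kcal/mol too low.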